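On seeing `C1C[N+:2]([O-:8])=[CH:7]C1.FC(F)[C:6]#[CH:9]>>FC(F)[C:6]1=[CH:9][C@@H:7]2CCC[N:2]2[O:8]1` the forecaster thought that both ends of the carbon-nitrogen-oxygen unit would add across the triple bond.

The step drawn here, read from left to right, is a 1,3-dipolar cycloaddition of a nitrone to an alkyne.

Partner A is `[O-:8][N+:2]1=[CH:7]CCC1`, which bears N2, C7 and O8, and partner B is `[CH:9]#[C:6]C(F)F`, which bears C6 and C9.

Let me write down what the drawing itself gives, for later me. On the left, N2 carries O8 and is double-bonded to C7, and both atoms belong to a ring of five atoms with three methylene groups. N2 bears a formal plus charge and O8 a formal minus charge. The other molecule is a short chain: C9 is the terminal carbon with one hydrogen, C6 is joined to it by the triple bond, and the difluoromethyl group hangs on C6. Two bonds form, C7-C9 and O8-C6. On the right they close a new ring of five atoms, made of O8, N2, C7, C9 and C6, and this ring shares C7-N2 with the old one. C7-N2 drops to a single bond. C9-C6 is drawn double in the product, with the difluoromethyl group still on C6.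

Now the reasoning toward a barrier. The forecaster reasoned that the difluoromethyl group would withdraw electron density from the alkyne. It argued that this would bring the highest occupied orbital of the dipole closer to the lowest unoccupied orbital of the alkyne. It reasoned that a nitrone held in a ring should already be locked in the geometry needed for addition. The forecaster inferred a figure for the climb above the complex from these two arguments.

The lengths came from a second line of thought. The forecaster argued that the group on C6 would make C9 the more electrophilic end of the alkyne. It reasoned that the direction of charge transfer would favour the C7-C9 contact. It expected the bond to O8 to trail because C6, with its substituent, should be less willing to accept the oxygen lone pair. The forecaster concluded that the carbon-carbon distance would be the shorter of the two at the saddle point. It pictured both forming distances above their final lengths yet within bonding range, so it concluded that the transition state would be central.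

Now the calculation. The level is ωB97M-V/def2-TZVP//B3LYP-D3(BJ)/def2-SVP in the gas phase and the energies are given in electronic energy with zero-point energy, unless something else is named; a barrier is counted from the complex of the two partners.

What do the two partners pay to reach the saddle point? The electronic distortion energy of partner B at B3LYP-D3(BJ)/def2-SVP in the gas phase, 10.4 kcal/mol, is smaller than that of partner A, 12.6 kcal/mol.

The climb itself comes next. On the geometries optimised at B3LYP-D3(BJ)/def2-SVP, the saddle point's and those of the minima on both sides, the barrier in electronic energy with zero-point energy above the complex of the two partners in the gas phase comes to 13.5 kcal/mol at B3LYP-D3(BJ)/def2-SVP, 12.3 kcal/mol at PBE0-D3(BJ)/def2-TZVP, 16.4 kcal/mol at ωB97X-D/6-311+G(d,p), 16.9 kcal/mol at ωB97X-D/def2-TZVP and 15.3 kcal/mol at ωB97M-V/def2-TZVP. The blind forecast of 16.0 kcal/mol for the barrier in electronic energy with zero-point energy above the complex of the two partners at ωB97M-V/def2-TZVP//B3LYP-D3(BJ)/def2-SVP in the gas phase came out 0.7 kcal/mol too high, which counts as a hit. Past the barrier comes a reaction energy in electronic energy with zero-point energy between the minima at the two ends of the path at ωB97M-V/def2-TZVP//B3LYP-D3(BJ)/def2-SVP in the gas phase that comes to -43.3 kcal/mol.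

Back to the saddle point and its two new contacts. On the carbon-carbon side the optimised structure has C7-C9 at 2.19 Å at the transition state. The forecast of 2.15 Å for C7-C9 came out 0.04 Å too short, which counts as a hit. The oxygen end shows O8-C6 at 2.09 Å. The forecast of 2.35 Å for O8-C6 came out 0.26 Å too long. The forecast that the carbon-carbon distance would be the shorter of the two does not hold. For scale I keep the bonds of the finished ring beside them: the calculation has C7-C9 at 1.51 Å at the product end of the path and O8-C6 at 1.36 Å.

What does the motion across the saddle look like? The path runs in one stage, and the saddle point has a single imaginary frequency of 405i cm-1. C7-C9 makes up 58% of the stretching of the two forming bonds in the imaginary mode, and O8-C6 makes up 42% of the stretching of the two forming bonds in the imaginary mode.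

Next the frontier orbitals. Partner A has the HOMO of partner A at -5.8 eV at B3LYP-D3(BJ)/def2-SVP, and partner B has the LUMO of partner B at -0.1 eV at B3LYP-D3(BJ)/def2-SVP. The gap from the HOMO of partner B to the LUMO of partner A at B3LYP-D3(BJ)/def2-SVP, 8.1 eV, is larger than the gap from the HOMO of partner A to the LUMO of partner B at B3LYP-D3(BJ)/def2-SVP, 5.7 eV.

The charges are IAO charges and the bond orders are of Wiberg's kind, in the IAO basis, at B3LYP-D3(BJ)/def2-SVP. The flow of charge between the two molecules comes next. Partner A has given up 0.09 e of charge at the transition state, and partner B has taken up 0.09 e of charge at the transition state.

Final question: how far have the bonds come? The saddle point has C7-C9 with a bond order of 0.34 at the transition state and O8-C6 with a bond order of 0.30. Beside them stand C7-N2 with a bond order of 1.37, C9-C6 with a bond order of 2.50 and O8-N2 with a bond order of 1.24. As for progress, C7-C9 has made 34% of its change in bond order, and O8-C6 has made 28% of its change in bond order. On average the two forming bonds stand at 31% of their change in bond order. The blind forecast that the transition state would be central does not hold: the saddle point is early.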